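What separates the chair path from the boat path when this phenoxy compound rearranges?

Let us take it slowly and start with the drawing of the reactant, `C/[CH:7]=[CH:2]/[CH2:1][CH2:8]/[CH:3]=[CH:9]/Oc1ccccc1`. C7 carries a methyl group and is doubly bonded to C2. C9 carries a phenoxy group through its oxygen and is doubly bonded to C3. C1 and C8 are plain methylene carbons, bonded to each other, and they link the two alkenes. Both double bonds are drawn trans.

Now look at what the reaction does to these atoms. As drawn, it is `C/[CH:7]=[CH:2]/[CH2:1][CH2:8]/[CH:3]=[CH:9]/Oc1ccccc1>>C[C@@H:7]([CH:2]=[CH2:1])[C@H:9](Oc1ccccc1)[CH:3]=[CH2:8]`. C7-C9 forms and C1-C8 breaks. C2-C1 rises to a double bond and C8-C3 rises to a double bond, while C7-C2 drops to a single bond and C3-C9 drops to a single bond. A new bond thus joins the carbon bearing the methyl group to the carbon bearing the phenoxy group.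

So where is the fork? Both paths start from the same reactant and change the same bonds. They differ by name. At the transition state the reacting atoms form a ring of six atoms, and these atoms lie roughly as in the chair form of cyclohexane on one path and as in its boat form on the other. The chair path leads to `[CH2:1]=[CH:2][C@@H:7](C)[C@@H:9]([CH:3]=[CH2:8])Oc1ccccc1` and the boat path leads to `[CH2:1]=[CH:2][C@H:7](C)[C@@H:9]([CH:3]=[CH2:8])Oc1ccccc1`. The two drawings differ at C7.

From these structures the forecaster expected that the chair path would have the lower barrier. It reasoned that the two allyl fragments would sit eclipsed over one another in the boat. The forecaster pictured them as staggered in the chair. The methyl group on C7 and the phenoxy group on C9 should both find pseudoequatorial sites in the chair, and in the boat they would be forced toward each other. The forecaster assumed that the phenoxy oxygen would lower both barriers alike, so it should leave the chair preference standing. The forecaster also guessed a size for the gap between the two barriers.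

The setting, unless another is named: electronic energy, ωB97M-V/def2-TZVP//B3LYP-D3(BJ)/def2-SVP, the gas phase, with a barrier measured from the reactant at its lowest located minimum. The blind forecast that the chair path would have the lower barrier holds: the barrier in electronic energy above the reactant at its lowest located minimum at ωB97M-V/def2-TZVP//B3LYP-D3(BJ)/def2-SVP in the gas phase on the boat path, 50.1 kcal/mol, is higher than that on the chair path, 40.1 kcal/mol. On the size of the gap, the blind forecast of 6.0 kcal/mol for the gap by which the chair path would lie below the other, both barriers taken in electronic energy above the reactant at its lowest located minimum at ωB97M-V/def2-TZVP//B3LYP-D3(BJ)/def2-SVP in the gas phase, came out 4.0 kcal/mol too small.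

Set side by side in the calculation, the barrier in electronic energy above the reactant at its lowest located minimum at ωB97M-V/def2-TZVP//B3LYP-D3(BJ)/def2-SVP in the gas phase of the boat path lies 10.0 kcal/mol above that of the chair path. On these two barriers, the chair path is favoured over the boat path, of the paths computed. The calculation adds a second comparison: the barrier in electronic energy above the reactant at its lowest located minimum at B3LYP-D3(BJ)/def2-SVP in the gas phase on the chair path, 34.9 kcal/mol, is lower than that on the boat path, 42.2 kcal/mol. What about the products? The reaction energy in electronic energy between the reactant and the product, each at its lowest located minimum at ωB97M-V/def2-TZVP//B3LYP-D3(BJ)/def2-SVP in the gas phase on the chair path, 1.9 kcal/mol, and that on the boat path, 2.4 kcal/mol, are about the same.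

Now to the transition states themselves, and first to our measure of bond change: bond orders are Wiberg bond orders in the IAO basis, at B3LYP-D3(BJ)/def2-SVP. The transition state is central in both paths. How far have the two bonds come on average? The mean share of their change in bond order that the two forming and breaking bonds have made at the chair transition state, 53%, and that at the boat transition state, 53%, are about the same. Now take each bond in turn. For the bond that breaks, the share of its change in bond order that C1-C8 has made at the chair transition state, 58%, is smaller than that at the boat transition state, 68%. Within the boat path alone, at the boat transition state, C7-C9 is less advanced than C1-C8. How evenly do the two bonds move on each path? The synchronicity at the chair transition state, 0.90, is larger than that at the boat transition state, 0.71. For the bond that forms, the share of its change in bond order that C7-C9 has made at the chair transition state, 48%, is larger than that at the boat transition state, 38%.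

Does the share of change made by the forming bond go along with the barrier in this pair?

In this pair the lower barrier in electronic energy above the reactant at its lowest located minimum at ωB97M-V/def2-TZVP//B3LYP-D3(BJ)/def2-SVP in the gas phase goes with the larger share of its change in bond order that C7-C9 has made at the transition state.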